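This case begins at the reactant end of the path, with `CC(C)[C:4]1=[CH:9][CH:1]=[CH:2][S:8][C:5]1(C)C`, a six-membered ring built from one sulfur and five carbons. Going round the ring from sulfur, S8 is bonded to C2, C2 is doubly bonded to C1, C1 is singly bonded to C9, C9 is doubly bonded to C4, C4 is singly bonded to C5, and C5 is bonded back to S8. C5, the saturated ring carbon, carries two methyl groups, and C4 carries an isopropyl group. C2, C1 and C9 each carry one hydrogen.

The step as drawn is `CC(C)[C:4]1=[CH:9][CH:1]=[CH:2][S:8][C:5]1(C)C>>CC(C)[C:4](/[CH:9]=[CH:1]\[CH:2]=[S:8])=[C:5](C)C`. As drawn, from left to right, this step is a six-electron ring opening of a 2H-thiopyran, in which the bond from sulfur to the saturated ring carbon breaks, to an open-chain thiocarbonyl compound with a cis middle double bond. The charges are IAO charges and the bond orders are of Wiberg's kind, in the IAO basis.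

In the drawing, one bond breaks, S8-C5, and no bond forms between atoms that were unbonded. Around it the drawn orders change: S8-C2 rises to a double bond, C5-C4 rises to a double bond, C9-C1 rises to a double bond, C4-C9 drops to a single bond and C1-C2 drops to a single bond. In the open chain, sulfur is a terminal atom on C2, and C5 with its two methyl groups is doubly bonded to C4, which keeps the isopropyl group. The middle double bond, C9-C1, is cis as drawn.

The level is B3LYP-D3(BJ)/def2-SVP in the gas phase and the energies are given in electronic energy, unless something else is named; a barrier is counted from the minimum at the reactant end of the path. The bond to look at is S8-C5, joining sulfur to the saturated ring carbon. 1% into the stretch of the path in which the bonds change, the electronic energy at B3LYP-D3(BJ)/def2-SVP in the gas phase stands at 5.9 kcal/mol above the minimum at the reactant end of the path; S8-C5 is 1.97 Å long (bond order 0.89).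

At what point of the stretch does S8-C5 reach the midpoint of its change? S8-C5 is half changed at 47% of the stretch of the path in which the bonds change. Where does the transition state lie? The transition state lies at 64% of that stretch. How high does it stand? The calculation finds a barrier of 22.6 kcal/mol in electronic energy above the minimum at the reactant end of the path at B3LYP-D3(BJ)/def2-SVP in the gas phase, next to a barrier of 30.8 kcal/mol in electronic energy above the minimum at the reactant end of the path at ωB97M-V/def2-TZVP//B3LYP-D3(BJ)/def2-SVP in the gas phase. How far has the bond change come at this saddle point? Judged by how far the bond change has come at the transition state, 74% (under 40% early, over 60% late), the transition state is late; the per cent of the stretch says where it lies on the way, which is another measure. The path runs in two stages through a single transition state, with no minimum between them.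

Back to S8-C5, on the product side of the transition state. 74% into the stretch of the path in which the bonds change, the electronic energy at B3LYP-D3(BJ)/def2-SVP in the gas phase stands at 22.2 kcal/mol above the minimum at the reactant end of the path; S8-C5 is 2.77 Å long (bond order 0.18). The point at 74% of that stretch is not the path's end: its energy stands 3.7 kcal/mol above the minimum at the product end of the path. The calculation gives an 18.5 kcal/mol reaction energy in electronic energy between the minima at the two ends of the path at B3LYP-D3(BJ)/def2-SVP in the gas phase.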